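Exam question: follow the reaction `CC(C)[C:7]1=[CH:8][CH:1]=[CH:9][CH2:5][S:6]1>>CC(C)[C:7](/[CH:8]=[CH:1]\[CH:9]=[CH2:5])=[S:6]` along its path from the reactant end to the product end, and place its transition state on that path.

Answer: the reacting atoms can be read off the drawing. The drawn reactant has a six-membered ring with one sulfur atom in it and one substituent, an isopropyl group. That group sits on C7, and C7 is bonded to S6 in the ring and doubly bonded to C8. S6 has C5 as its other ring neighbour. C5 is the saturated ring carbon, a methylene carbon with C9 next to it. C9 is doubly bonded to C1, and C1 is singly bonded to C8. C8, C1 and C9 each carry one hydrogen, and C5 carries two. Both sides of the reaction hold the same atoms. In the drawn product the chain runs C7, C8, C1, C9, C5, with S6 bonded to C7 alone, the isopropyl group on C7 and C5 as a methylene end.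

As drawn, from left to right, this step is a six-electron ring opening of a 2H-thiopyran, in which the bond from sulfur to the saturated ring carbon breaks, to an open-chain thiocarbonyl compound with a cis middle double bond. S6-C5 is the bond that breaks. As drawn, S6-C7, C5-C9 and C1-C8 each rise to a double bond, and C9-C1 and C8-C7 each drop to a single bond.

The way along the path needs a common setting and a measure of bond change. The setting, unless another is named: electronic energy, B3LYP-D3(BJ)/def2-SVP, the gas phase, with a barrier measured from the minimum at the reactant end of the path. By bond order is meant the Wiberg bond order in the IAO basis, by charge the IAO charge.

The bond to look at on the climb is S6-C5: once 25% of the stretch of the path in which the bonds change lies behind, the electronic energy at B3LYP-D3(BJ)/def2-SVP in the gas phase has come to 16.2 kcal/mol above the minimum at the reactant end of the path; S6-C5 measures 2.16 Å (bond order 0.83). Where along the stretch does S6-C5 pass the middle of its change in bond order? S6-C5 is half changed at 52% of the stretch of the path in which the bonds change. Where does the transition state lie? The transition state lies at 70% of that stretch. At that place the atoms to look at are again S6 and C5: once 70% of the stretch of the path in which the bonds change lies behind, the electronic energy at B3LYP-D3(BJ)/def2-SVP in the gas phase has come to 26.1 kcal/mol above the minimum at the reactant end of the path; S6-C5 measures 2.60 Å (bond order 0.32).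

How high is the barrier of this step? The calculation finds a 26.1 kcal/mol barrier at B3LYP-D3(BJ)/def2-SVP in the gas phase, in electronic energy, above the minimum at the reactant end of the path. Right beside it stands a 33.4 kcal/mol barrier at ωB97M-V/def2-TZVP//B3LYP-D3(BJ)/def2-SVP in the gas phase, in electronic energy, above the minimum at the reactant end of the path. How far has S6-C5 come in its change of bond order at the transition state? At the transition state the breaking bond stands at 74% of its change in bond order; under 40% counts as early and over 60% as late, so it is late; the per cent of the stretch measures something else, the place on the way. The path runs in one stage.

From the point at 70% of the stretch of the path in which the bonds change, the energy has 5.1 kcal/mol yet to fall to the minimum at the product end of the path. The step has a 21.0 kcal/mol reaction energy at B3LYP-D3(BJ)/def2-SVP in the gas phase, in electronic energy, between the minima at the two ends of the path.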